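The forecaster thought of a tert-butyl ether coming apart with isobutene as one fragment. I note that thought. Now I read the structures myself.

The reactant is `CC(C)(C)OCC(=O)O`, labelled `C[C:3](C)([O:2]C[C:9](O)=[O:5])[CH3:8]`. The products are `[CH2:8]=[C:3](C)C` and `O[C:9]1([OH:5])C[O:2]1`. I count the changes as drawn. C3-O2 breaks. C8-H8 breaks. O5-H8 forms. C9-O2 forms, and that gives a ring of three atoms in the second product. The reacting atoms sit in a ring of six atoms at the saddle point. Good. That is the bookkeeping.

Now the reasoning of the forecast. The forecaster reasoned that the tertiary carbon would tolerate positive charge. It reasoned that the alkene-forming part should therefore be the part that goes most readily. The forecaster judged the other part to be the costly one, because the carboxyl carbon would have to give up its double bond and accept a ring oxygen. It thought that turning a carboxylic acid into a small ring with two hydroxyl groups should cost a great deal of energy. The forecaster argued that the transition state would have to carry much of that cost and much of the rehybridisation at the carboxyl carbon. From this it expected a barrier above ordinary retro-ene values and a late transition state. For the breaking carbon-oxygen bond it expected a long distance, since the tertiary carbon should bear the charge separation. For the forming carbon-oxygen bond it expected a distance short of an early contact but not that of a full bond.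

I turn to the geometry. The calculation gives lengths of 2.16 Å for C9-O2 and 1.17 Å for O5-H8 and 1.47 Å for C8-H8 and 2.37 Å for C3-O2 at the transition state.

Next I want to know how much each bond has changed. One convention is needed here: bond orders are Wiberg bond orders in the IAO basis and charges are IAO charges, at B3LYP-D3(BJ)/def2-SVP on the data set's geometries. I take the two carbon-oxygen bonds. For the breaking one, C3-O2 has made 81% of its change in bond order at the transition state. For the ring-closing one, C9-O2 has made 21% of its change in bond order. Set side by side: at the transition state, C3-O2 is further along than C9-O2. Now the hydrogen. On its two bonds: C8-H8 has made 65% of its change in bond order at the transition state, and O5-H8 has made 56% of its change in bond order. For the whole set of four, the four forming and breaking bonds have made 56% of their change in bond order on average. The calculation also gives a synchronicity of 0.79 at the transition state.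

I check the charges on the two atoms of the breaking carbon-oxygen bond. The calculation gives C3 with a charge of 0.22 e at the transition state and O2 with a charge of -0.67 e.

Now the energies. I fix the convention: the level is B3LYP-D3/TZVP in the gas phase and the energies are given in electronic energy, unless something else is named; a barrier is counted from the reactant as the data set optimised it on its own. The energies are the RGD1 data set's own, at B3LYP-D3/TZVP; the set assigned the saddle point to this reaction with a trained classifier and reports no path followed from it at a DFT level; bond orders and charges are ours, at B3LYP-D3(BJ)/def2-SVP on the data set's geometries. The calculation gives a barrier of 67.8 kcal/mol in electronic energy at B3LYP-D3/TZVP in the gas phase (above the reactant as the data set optimised it on its own). Between the two sides it gives a 49.6 kcal/mol reaction energy in electronic energy at B3LYP-D3/TZVP in the gas phase (between the molecules of the two sides, each as the data set optimised it on its own). For the way back it gives a reverse barrier in electronic energy at B3LYP-D3/TZVP in the gas phase (above the separate products, each as the data set optimised it on its own) that comes to 18.1 kcal/mol.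

I go through the verdicts one at a time. On the barrier: the blind forecast of 68.0 kcal/mol for the barrier in electronic energy at B3LYP-D3/TZVP in the gas phase (above the reactant as the data set optimised it on its own) came out 0.2 kcal/mol too high, which counts as a hit. On the position of the transition state: the blind forecast that the transition state would be late does not hold: this is a central transition state. On the ring-closing bond: the blind forecast of 1.85 Å for C9-O2 at the transition state came out 0.31 Å too short. On the breaking ether bond: the forecast of 2.15 Å for C3-O2 came out 0.22 Å too short.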